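The bonds to make and break are all in the drawing: `C/[CH:8]=[CH:2]/[CH:1]=[CH:3]\[C:7](C1CC1)=[C:4]=O>>C[C@@H:8]1[CH:2]=[CH:1][CH:3]=[C:7](C2CC2)[C:4]1=O`. The step drawn here, read from left to right, is a six-electron ring closure of a dienylketene to a cyclohexa-2,4-dienone. One new bond has to be made, C4-C8, and nothing has to come apart outright; the rest is a reshuffle of double bonds along the chain. On the left sits an open-chain ketene: C4 is the ketene carbon, double-bonded to its oxygen and to C7, and C7 carries a cyclopropyl group and is joined to C3. From C3 the chain runs through two carbon-carbon double bonds, C3 to C1 and C2 to C8, linked by the single bond C1-C2. The C3-C1 double bond is drawn with C7 and C2 on the same side, and the C2-C8 double bond with C1 and a methyl group on opposite sides. C8 is the chain end, carrying that methyl group and one hydrogen. On the right is a six-membered carbon ring ketone, with C4 as its carbonyl carbon. C4-C7 drops to a single bond, C3-C1 drops to a single bond, and C2-C8 drops to a single bond. C1-C2 rises to a double bond, and C7-C3 rises to a double bond. C8 is now a ring stereocentre, drawn as one configuration, holding the methyl group, hydrogen, C2 and C4. Reaction energies are differences between the reactant and the product, each at its lowest located minimum; the geometries come from B3LYP-D3(BJ)/def2-SVP and stay the same at both levels; the comparison is of electronic energies in the gas phase. From B3LYP-D3(BJ)/def2-SVP to B3LYP-D3(BJ)/def2-TZVP this step's reaction energy goes from -27.6 kcal/mol to -23.3 kcal/mol, a shift of +4.3 kcal/mol. In this class, with 127 steps counted, the same change of level shifts the reaction energy by +3.3 kcal/mol in the median, by +2.5 kcal/mol to +4.2 kcal/mol in eight of ten; this step, one of those counted, lies over that span. For a further step in this class, its reaction energy at B3LYP-D3(BJ)/def2-SVP plus 3.3 kcal/mol stands for the one at B3LYP-D3(BJ)/def2-TZVP, give or take 0.9 kcal/mol (how far the span above reaches from its median); that margin is on the change of level alone. This step by the rule: -27.6 kcal/mol plus 3.3 kcal/mol comes to -24.3 kcal/mol; the value computed at B3LYP-D3(BJ)/def2-TZVP is -23.3 kcal/mol, 1.0 kcal/mol away, outside the margin.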